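In the step `C/[CH:8]=[N+:7](/C)[O-:1].C[C:5](C)=[N:3]C(F)(F)F>>C[C@H:8]1[N:7](C)[O:1][N:3](C(F)(F)F)[C:5]1(C)C`, C8 carries a methyl group and a hydrogen, and it is joined by a double bond to N7. N7 carries a second methyl group and the formal positive charge, and its neighbour O1 carries the formal negative charge. On the other partner, C5 bears two methyl groups and is joined by a double bond to N3, and N3 bears the trifluoromethyl group. As drawn, from left to right, this step is a 1,3-dipolar cycloaddition of a nitrone to an imine. This way round is computed here as a rival to the other one; whether partners of these two kinds take it in an experiment is not said here. As drawn, C8-C5 forms and O1-N3 forms. C8-N7 drops to a single bond, and C5-N3 drops to a single bond. The product is a ring of five atoms. The transition state discussed in this case is the endo one.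

How high is this saddle point? What becomes of that height as one kind of energy gives way to the next, and from which zero is it counted? Throughout, energies are given in electronic energy at ωB97M-V/def2-TZVP//B3LYP-D3(BJ)/def2-SVP in the gas phase, unless something else is named, and a barrier is counted from the separated molecules. On that footing the step faces a 29.4 kcal/mol barrier in electronic energy above the separated molecules at ωB97M-V/def2-TZVP//B3LYP-D3(BJ)/def2-SVP in the gas phase.

The bare electronic energy is only the beginning of the series. Zero-point energy is the vibrational energy that a molecule keeps even in its lowest vibrational state. With that term included, the step has a 31.8 kcal/mol barrier in electronic energy with zero-point energy above the separated molecules at ωB97M-V/def2-TZVP//B3LYP-D3(BJ)/def2-SVP in the gas phase. The enthalpy count comes to a 30.5 kcal/mol barrier in enthalpy above the separated molecules at ωB97M-V/def2-TZVP//B3LYP-D3(BJ)/def2-SVP in the gas phase. The free-energy count opens with a 47.1 kcal/mol barrier in free energy (harmonic, 1 atm) above the separated molecules at ωB97M-V/def2-TZVP//B3LYP-D3(BJ)/def2-SVP in the gas phase. A different handling of the low modes brings a 46.9 kcal/mol barrier in free energy (low modes after Grimme, 1 atm) above the separated molecules at ωB97M-V/def2-TZVP//B3LYP-D3(BJ)/def2-SVP in the gas phase. The standard state is the remaining choice. The harmonic treatment then has a 45.2 kcal/mol barrier in free energy (harmonic, 1 M) above the separated molecules at ωB97M-V/def2-TZVP//B3LYP-D3(BJ)/def2-SVP in the gas phase. The treatment of the low modes has a 45.0 kcal/mol barrier in free energy (low modes after Grimme, 1 M) above the separated molecules at ωB97M-V/def2-TZVP//B3LYP-D3(BJ)/def2-SVP in the gas phase.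

All of these barriers start from the separated molecules. The two partners also form a complex at the reactant end of the path, and that minimum is a starting point of its own. Counted from it, the saddle point stands at a 32.6 kcal/mol barrier in electronic energy above the complex of the two partners at ωB97M-V/def2-TZVP//B3LYP-D3(BJ)/def2-SVP in the gas phase. The same complex carries a 36.8 kcal/mol barrier in free energy (low modes after Grimme, 1 atm) above the complex of the two partners at ωB97M-V/def2-TZVP//B3LYP-D3(BJ)/def2-SVP in the gas phase.

How far apart do the two zeros lie? Counted from the complex of the two partners the barrier in electronic energy at B3LYP-D3(BJ)/def2-SVP in the gas phase is 5.8 kcal/mol higher than counted from the separated molecules. One caution: in a basis of this size each partner borrows the other's basis functions once the two are close, which lowers the complex and the transition state by a few kcal/mol against the separated molecules (basis-set superposition).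

Where does the step lead? The step shows a reaction energy in electronic energy between the minima at the two ends of the path at B3LYP-D3(BJ)/def2-SVP in the gas phase that comes to 18.4 kcal/mol. The path has a reaction energy in electronic energy between the minima at the two ends of the path at ωB97M-V/def2-TZVP//B3LYP-D3(BJ)/def2-SVP in the gas phase that comes to 14.7 kcal/mol.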